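Question: for the step drawn here, how high is the barrier, and how long are the two changing bonds at the saddle point?

The forecaster saw only the structures and the bonds that change; it saw no number of the calculation. The reaction as drawn is `c1cc(ccc1)-n1c(c(n[c:1](c1-c1c(cc(cc1F)F)F)[Cl:7])-n1nccc1)=O.C[S-:9]>>c1(-n2cccn2)c(=O)n(-c2ccccc2)c([c:1]([S:9]C)n1)-c1c(cc(cc1F)F)F.[Cl-:7]`. The step is an attack of an anionic nucleophile on an aromatic carbon that bears a halogen. The substrate holds a six-membered ring with two ring nitrogens. C1 bears Cl7 and stands between a ring nitrogen and the ring carbon that carries the trifluorophenyl group. The methanethiolate carries its negative charge on S9. C1-S9 forms and C1-Cl7 breaks.

The forecaster reasoned that the ring was well activated at C1, which is probably mistaken, as this position of a pyrazinone is usually only weakly activated. It thought that the carbonyl group, the pyrazolyl group and the trifluorophenyl group would spread the incoming negative charge, but this is partly mistaken, as neither the lactam carbonyl nor the pyrazolyl group, which is meta to C1, can take up that charge by direct conjugation. The forecaster expected a soft and fairly stabilised anion to add with less drive than an alkoxide. It reasoned that the ortho fluorines would add some repulsion toward the anionic sulfur. The forecaster argued that contacts between the thiolate and the polarised ring would stabilise the two partners before any bond changed. The barrier was expected to reflect the supposed strong activation offset by the stabilised anion, those contacts and the fluorines. For the transition state, the forecaster pictured the carbon-sulfur bond substantially formed but longer than in the product. It pictured C1-Cl7 stretched beyond its length in the reactant, with C1 puckering out of plane and charge moving into the ring.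

Now the calculation. The source of coordinates and energies is OrbMol v2, a neural network potential. The zero is the complex of both partners, in gas-phase electronic energy. This step has a -20.5 kcal/mol reaction energy between the minima at either end, where the products lie together as one complex. The calculation assigns it a barrier of 22.3 kcal/mol. The blind guess of 11.0 kcal/mol for the barrier turned out 11.3 kcal/mol too low. The barrier starts from one arrangement and conformer of the partners, and a lower one may exist.

Next come the two bonds. Charges and Wiberg bond orders come from GFN2-xTB. The saddle point carries a bond order of 0.40 for C1-S9 at the saddle and a bond order of 0.91 for C1-Cl7. The optimised structure there has C1-S9 measuring 2.29 Å in the transition state. The forecast of 2.25 Å for C1-S9 ended up 0.04 Å too short. The same bond appears in the product picture with C1-S9 of length 1.77 Å at the path's end. For the breaking bond, the two pictures give C1-Cl7 measuring 1.74 Å at the reactant end of the path and C1-Cl7 measuring 1.79 Å at the saddle. The forecast of 2.00 Å for C1-Cl7 turned out 0.21 Å too long. The potential approximates ωB97M-V with def2-TZVPD. A fit to DFT on like steps lowered the energy of the saddle point by three tenths of a kcal/mol.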